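Student: How much does the barrier of this ring closure differ from one level of theory to the next?

Tutor: Begin with the bonds in `C1COC([C:2]#[N+:7][S-:1])O1.CS[CH:4]=[CH2:3]>>CS[C@@H:4]1[C:2](C2OCCO2)=[N:7][S:1][CH2:3]1`. C2-C4 and S1-C3 form, and nothing breaks outright. C4-C3 drops to a single bond, and C2-N7, drawn triple on the left, is drawn double on the right. On the left S1 carries the negative formal charge and N7 the positive one. On the right C2, N7, S1, C3 and C4 make a ring of five atoms, with the ring holding two oxygens still on C2 and the methylthio group still on C4.

The step drawn here, read from left to right, is a 1,3-dipolar cycloaddition of a nitrile sulfide to an alkene.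

Your question needs one set of structures. The saddle point and the minima on both sides were optimised at B3LYP-D3(BJ)/def2-SVP, and every other level is a single point on those geometries. What follows is electronic energy at B3LYP-D3(BJ)/def2-SVP in the gas phase wherever nothing else is named, with each barrier counted from the separated molecules.

Three questions are open. What does a new functional do to the barrier while the basis set stays? What does a new basis set do while the functional stays? And what do the remaining levels do?

Take the change of functional alone: going from B3LYP-D3(BJ)/def2-SVP to PBE0-D3(BJ)/def2-SVP//B3LYP-D3(BJ)/def2-SVP, in electronic energy in the gas phase, moves the barrier, counted from the separated molecules, by 0.7 kcal/mol, which counts as about the same. Now keep that functional and change the basis set: going from B3LYP-D3(BJ)/def2-SVP to PBE0-D3(BJ)/def2-TZVP//B3LYP-D3(BJ)/def2-SVP, in electronic energy in the gas phase, raises the barrier, counted from the separated molecules, by 2.6 kcal/mol. Next the functional changes again while the basis set stays: going from B3LYP-D3(BJ)/def2-SVP to ωB97M-V/def2-TZVP//B3LYP-D3(BJ)/def2-SVP, in electronic energy in the gas phase, raises the barrier, counted from the separated molecules, by 5.4 kcal/mol. The remaining level brings another functional and another basis set: going from B3LYP-D3(BJ)/def2-SVP to ωB97X-D/6-311+G(d,p)//B3LYP-D3(BJ)/def2-SVP, in electronic energy in the gas phase, raises the barrier, counted from the separated molecules, by 6.2 kcal/mol.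

Now for the barriers themselves, in the same order: the barrier in electronic energy above the separated molecules in the gas phase, always with the saddle point and the minima on both sides as optimised at B3LYP-D3(BJ)/def2-SVP, comes to 2.9 kcal/mol at B3LYP-D3(BJ)/def2-SVP, 2.2 kcal/mol at PBE0-D3(BJ)/def2-SVP, 5.5 kcal/mol at PBE0-D3(BJ)/def2-TZVP, 8.3 kcal/mol at ωB97M-V/def2-TZVP and 9.0 kcal/mol at ωB97X-D/6-311+G(d,p).

What about the whole step, from the two starting molecules to `CS[C@H]1CSN=C1C1OCCO1`? The level of the optimisation gives the step a reaction energy in electronic energy between the separate, relaxed molecules of the two sides at B3LYP-D3(BJ)/def2-SVP in the gas phase that comes to -48.7 kcal/mol. The change of functional alone brings a reaction energy in electronic energy between the separate, relaxed molecules of the two sides at PBE0-D3(BJ)/def2-SVP//B3LYP-D3(BJ)/def2-SVP in the gas phase that comes to -57.0 kcal/mol. The change of basis set brings a reaction energy in electronic energy between the separate, relaxed molecules of the two sides at PBE0-D3(BJ)/def2-TZVP//B3LYP-D3(BJ)/def2-SVP in the gas phase that comes to -53.3 kcal/mol. The next functional brings a reaction energy in electronic energy between the separate, relaxed molecules of the two sides at ωB97M-V/def2-TZVP//B3LYP-D3(BJ)/def2-SVP in the gas phase that comes to -53.7 kcal/mol. The remaining level brings a reaction energy in electronic energy between the separate, relaxed molecules of the two sides at ωB97X-D/6-311+G(d,p)//B3LYP-D3(BJ)/def2-SVP in the gas phase that comes to -51.5 kcal/mol.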